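On seeing `CC/[N:2]=[CH:8]/[O:7][C:4](=O)CC>>CC[N:2]([CH:8]=[O:7])[C:4](=O)CC`, the forecaster thought of an acyl group changing its seat from oxygen to nitrogen.

Read the drawing plainly. On the left, N2 carries an ethyl group and is double-bonded to C8. C8 carries one hydrogen and is bonded to O7, and O7 is bonded to C4, the carbonyl carbon of the acyl group. C4 also carries an ethyl group. On the right, C4 sits on N2, and C8 is a formyl carbon with O7 as its carbonyl oxygen. N2 now carries the ethyl group and two carbonyl groups. N2-C4 forms and O7-C4 breaks. C8-O7 rises to a double bond and C8-N2 drops to a single bond.

The step drawn here, read from left to right, is a Mumm rearrangement.

The forecaster pictured C4 bridging N2 and O7 in a cyclic transition state. It reasoned that the lone pair on N2 would attack C4 while O7-C4 lengthened. The angles at C4 and C8 would be forced away from their preferred values, and the carbonyl at C4 would have to pyramidalise to accept the nitrogen. The forecaster concluded that this would be a costly shift with no outside help. The product should be clearly more stable than the reactant, and that should keep the transition state from being very late. The forecaster argued that the cyclic arrangement and the carbon-oxygen bond to be broken would keep it from being very early. It expected a transition state roughly midway, with C4 held between two well-stretched partial bonds.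

How high is the climb? Unless something else is named, an energy here is an electronic energy at ωB97M-V/def2-TZVP on geometries from B3LYP-D3(BJ)/def2-SVP in the gas phase and a barrier is counted from the reactant at its lowest located minimum. The calculation arrives at a barrier of 25.4 kcal/mol above the reactant at its lowest located minimum, in electronic energy at ωB97M-V/def2-TZVP//B3LYP-D3(BJ)/def2-SVP in the gas phase. The blind forecast of 32.0 kcal/mol for the barrier in electronic energy above the reactant at its lowest located minimum at ωB97M-V/def2-TZVP//B3LYP-D3(BJ)/def2-SVP in the gas phase lies 6.6 kcal/mol over the calculated value. For the overall step, the calculation has a reaction energy of -15.4 kcal/mol between the reactant and the product, each at its lowest located minimum, in electronic energy at ωB97M-V/def2-TZVP//B3LYP-D3(BJ)/def2-SVP in the gas phase.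

Next comes the geometry, one bond at a time. On the oxygen side, the optimised reactant has an O7-C4 distance of 1.40 Å at the reactant end of the path, and the saddle point has an O7-C4 distance of 1.80 Å at the transition state. The forecast of 1.86 Å for O7-C4 is 0.06 Å longer than the calculated value and counts as a hit. On the nitrogen side, the saddle point has an N2-C4 distance of 1.94 Å. The forecast of 1.98 Å for N2-C4 is 0.04 Å longer than the calculated value and counts as a hit. The finished bond in the product comes to an N2-C4 distance of 1.42 Å at the product end of the path.

Distances alone leave open how much bonding is present at the top of the climb, and a chemist wants a count for that. Charges are IAO charges and bond orders are Wiberg bond orders in the IAO basis, at B3LYP-D3(BJ)/def2-SVP. The two bonds at the acyl carbon show a bond order of 0.40 for N2-C4 at the transition state and a bond order of 0.45 for O7-C4. The two bonds at C8 show a bond order of 1.33 for C8-O7 and a bond order of 1.60 for C8-N2.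

What happens to the charges on the three atoms around the moving group? For oxygen, the reactant has O7 with a charge of -0.32 e at the reactant end of the path, and the transition state has O7 with a charge of -0.44 e at the transition state. For nitrogen, the reactant has N2 with a charge of -0.32 e at the reactant end of the path, and the transition state has N2 with a charge of -0.29 e at the transition state. For the acyl carbon, the reactant has C4 with a charge of 0.53 e at the reactant end of the path, and the transition state has C4 with a charge of 0.50 e at the transition state.

The last question is where the saddle point stands on the path. N2-C4 has made 37% of its change in bond order, and O7-C4 has made 54% of its change in bond order. On average the two forming and breaking bonds stand at 46% of their change in bond order. The blind forecast that the transition state would be central holds: the saddle point is central.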